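In `CC(=O)[C:4]#[N+:9][O-:7]` the carbon C4 carries an acetyl group and is tied to N9, which bears the oxide oxygen O7. In `[CH:6]#[C:1]CC` the alkyne carbon C1 holds an ethyl group, and C6 holds only hydrogen. The bonds C4-C1 and O7-C6 form, and they close the ring of `CCc1conc1C(C)=O`, where acetyl and ethyl stand on neighbouring ring carbons. At the transition state the reacting atoms form a ring of five.

The forecaster reasoned that two neutral partners of this kind should meet without great cost. It thought that the acetyl group would speed the addition to the alkyne, and that the contact between acetyl and ethyl would push the barrier up again. For the reaction energy the forecaster argued that two new sigma bonds and a ring of special stability should outweigh the pi bonds given up, and that the acetyl group would add conjugation with the ring.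

The convention comes before any energy: what follows is electronic energy at ωB97M-V/def2-TZVP on geometries from B3LYP-D3(BJ)/def2-SVP in the gas phase wherever nothing else is named, with each barrier counted from the separated molecules. For the saddle point the calculation finds a 13.4 kcal/mol barrier in electronic energy above the separated molecules at ωB97M-V/def2-TZVP//B3LYP-D3(BJ)/def2-SVP in the gas phase. Against this number, the blind forecast of 11.0 kcal/mol for the barrier in electronic energy above the separated molecules at ωB97M-V/def2-TZVP//B3LYP-D3(BJ)/def2-SVP in the gas phase came out 2.4 kcal/mol too low. The product side lies at a -86.8 kcal/mol reaction energy in electronic energy between the separate, relaxed molecules of the two sides at ωB97M-V/def2-TZVP//B3LYP-D3(BJ)/def2-SVP in the gas phase. The blind forecast of -70.0 kcal/mol for the reaction energy in electronic energy between the separate, relaxed molecules of the two sides at ωB97M-V/def2-TZVP//B3LYP-D3(BJ)/def2-SVP in the gas phase came out 16.8 kcal/mol too high.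

The same saddle point can be quoted in other kinds of energy. With vibrations at their lowest level included, going from electronic energy to electronic energy with zero-point energy at B3LYP-D3(BJ)/def2-SVP in the gas phase moves the barrier, counted from the separated molecules, by 0.6 kcal/mol, which counts as about the same. Going from electronic energy to enthalpy at B3LYP-D3(BJ)/def2-SVP in the gas phase moves the barrier, counted from the separated molecules, by 0.2 kcal/mol, which counts as about the same. The free energy is a different matter: going from electronic energy to free energy (harmonic, 1 atm) at B3LYP-D3(BJ)/def2-SVP in the gas phase raises the barrier, counted from the separated molecules, by 12.8 kcal/mol. If the low modes are treated after Grimme, the result is a 26.7 kcal/mol barrier in free energy (low modes after Grimme, 1 atm) above the separated molecules at ωB97M-V/def2-TZVP//B3LYP-D3(BJ)/def2-SVP in the gas phase. The standard state of a free energy fixes the concentration or pressure at which every species is taken, and for dissolved species the usual choice is one mole per litre. In that standard state, with harmonic modes, the climb comes out as a 24.3 kcal/mol barrier in free energy (harmonic, 1 M) above the separated molecules at ωB97M-V/def2-TZVP//B3LYP-D3(BJ)/def2-SVP in the gas phase.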